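`O=[C:5]=[CH:2]F.COC(=O)OC[CH:8]=[O:3]>>COC(=O)OC[C@H:8]1[C@H:2](F)[C:5](=O)[O:3]1`

`CC(C)[CH:2]=[C:5]=O.COC(=O)OC[CH:8]=[O:3]>>COC(=O)OC[C@H:8]1[C@H:2](C(C)C)[C:5](=O)[O:3]1`

Read from left to right, both reactions drawn here are of one class: each is a [2+2] cycloaddition of a ketene with a carbonyl compound to a beta-lactone.

The aldehyde partner stays the same in both reactions: `COC(=O)OC[CH:8]=[O:3]`, a methyl carbonate whose second oxygen carries a methylene group, and that methylene group carries the aldehyde carbon C8 with its oxygen O3. The bond changes stay the same as well. C2-C8 forms between the end carbon of the ketene and the aldehyde carbon. C5-O3 forms between the central ketene carbon and the aldehyde oxygen. C2-C5 drops to a single bond, and C8-O3 drops to a single bond. C5 keeps its own oxygen as a carbonyl. The one change is on the ketene. The fluoro member starts from `O=[C:5]=[CH:2]F`, with a fluorine on C2, and the isopropyl member starts from `CC(C)[CH:2]=[C:5]=O`, with an isopropyl group on C2. Either way the group sits directly on an atom that gains a bond, and C2 also keeps one hydrogen. Each product has a four-membered ring of three carbons and one oxygen. The fluoro member gives `COC(=O)OC[C@@H]1OC(=O)[C@H]1F` and the isopropyl member gives `COC(=O)OC[C@@H]1OC(=O)[C@H]1C(C)C`. In each, the group stands on the ring carbon next to the carbonyl, and the carbonate chain stands on the ring carbon bonded to the ring oxygen.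

Each structure is optimised at B3LYP-D3(BJ)/def2-SVP, and the harmonic frequencies are computed on it at the same level; the two barriers have one kind of zero: the separated molecules; the barriers are told at B3LYP-D3(BJ)/def2-SVP, in the gas phase, all of them; which barrier is the lower is said only for gaps over 1.0 kcal/mol; 298.15 K and 1 atm, ideal gas, are the conditions of the free energies; at the saddle point the two molecules move as one: of two molecules' translation and rotation only one molecule's is left, and the free energy counts that loss where the electronic energy does not.

The fluoro member comes to a barrier of 7.6 kcal/mol in electronic energy, the isopropyl member to one of 16.9 kcal/mol: the fluoro member has the lower one, by 9.3 kcal/mol.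

In free energy one finds a barrier of 21.4 kcal/mol for the fluoro member and of 31.9 kcal/mol for the isopropyl member; the gap is 10.5 kcal/mol, and the lower barrier is the fluoro member's.

From electronic energy to free energy the fluoro member's barrier moves by +13.8 kcal/mol and the isopropyl member's by +15.0 kcal/mol; the gap between the two, counted as the isopropyl member's barrier less the fluoro member's, changes from +9.3 kcal/mol to +10.5 kcal/mol, by 1.2 kcal/mol.

Taking the counted pairs of the class together, 461 pairs of 357 reactions, the same change of the kind of energy moves a barrier by 14.1 kcal/mol in the median and a pair's gap by 0.3 kcal/mol, sizes without sign; eight of ten gaps move by 0.8 kcal/mol or less; the order that is called in electronic energy, in 338 pairs, stands in free energy in 325, is turned round in none and is too close to call in 13; this pair is one of those counted.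

When a further pair of the class is taken up, what the gap is in electronic energy serves as the estimate in free energy, and 0.8 kcal/mol is what eight of ten keep within; against a gap's 0.3 kcal/mol, a barrier's own median move is 14.1 kcal/mol: twice as much or more; what is counted is how the change of the kind of energy carries through a pair, not the error of the harmonic treatment.

Worked on this pair: a move of 1.2 kcal/mol, beyond the 0.8 kcal/mol that eight of ten keep; the fluoro member has the lower barrier in electronic energy and in free energy alike: the order holds.

How often such an estimate holds was counted on some computed cases of the class; for further cases it may hold less often.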